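On seeing the structures, the forecaster thought of an oxygen transfer in which the terminal oxygen of the peroxy group would be handed to both alkene carbons while the proton moves within the same molecule. The drawn structures carry this reading. In `COC[CH:7]=[CH2:9].C[C:8](=[O:2])[O:6][OH:5]>>COC[C@H:7]1[CH2:9][O:5]1.C[C:8]([OH:2])=[O:6]`, the bonds C9-O5 and C7-O5 form and close a three-membered ring. O5-O6 breaks. The bond O5-H5 breaks as well, and H5-O2 forms. The second product is `CC(=O)O`.

For the barrier, the forecaster reasoned that the ether oxygen, one carbon away from the double bond, could act only as a mild inductive withdrawer. The alkene should then be a slightly poorer nucleophile than one with a plain alkyl group, and the barrier was expected to lie somewhat above that of a simple terminal alkene. The forecaster argued that the weak peroxide bond and a strongly exothermic reaction should still keep the barrier within easy reach. From the same exothermicity it reasoned that the transition state would come early, with the new carbon-oxygen bonds expected to be still long. The forecaster thought that O5 would sit closer to the unsubstituted end C9 than to C7. The proton was expected to remain essentially on O5 at that point, and its transfer to O2 should be completed only beyond the barrier.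

The names used from here on are fixed as follows: partner A is `[CH2:9]=[CH:7]COC`, which bears C7 and C9, and partner B is `C[C:8](=[O:2])[O:6][OH:5]`, which bears O2, O5, O6, C8 and H5. The optimised saddle point has a single imaginary frequency of 427i cm-1, and the path runs in one stage. The oxygen in transit is found with a C9-O5 distance of 2.05 Å at the transition state, against a C9-O5 distance of 1.44 Å at the product end of the path. For this length, the blind forecast of 2.02 Å for C9-O5 at the transition state is 0.03 Å shorter than the calculated value and counts as a hit. Its neighbour on the substituted carbon shows a C7-O5 distance of 2.10 Å. The peroxide bond, which starts with an O5-O6 distance of 1.43 Å at the reactant end of the path, reaches an O5-O6 distance of 1.84 Å at the transition state. The proton comes next: the computed geometry starts with an O5-H5 distance of 0.99 Å at the reactant end of the path and arrives at an O5-H5 distance of 1.02 Å at the transition state. The forecast of 1.05 Å for O5-H5 is 0.03 Å longer than the calculated value and counts as a hit. On the receiving side the carbonyl oxygen shows an H5-O2 distance of 1.60 Å.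

How far each bond has come is a matter of bond orders, and by bond order is meant the Wiberg bond order in the IAO basis, by charge the IAO charge, at B3LYP-D3(BJ)/def2-SVP. For the peroxide bond, O5-O6 stands at 47% of its change in bond order at the transition state. For the two ring bonds, C9-O5 stands at 35% of its change in bond order, and C7-O5 stands at 31% of its change in bond order. For the proton, O5-H5 stands at 12% of its change in bond order, and along the path O5-H5 lags behind O5-O6. Over all five, the several forming and breaking bonds have made 29% of their change in bond order on average at the transition state. As to the place of the saddle point on the path, the blind forecast that the transition state would be early holds: the saddle point is early.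

Electrons move between the molecules as well: partner A has given up 0.33 e of charge at the transition state. Within partner B the leaving oxygen goes from O6 with a charge of -0.16 e at the reactant end of the path to O6 with a charge of -0.35 e at the transition state.

The energies remain, and what follows is electronic energy at ωB97X-D/def2-TZVP on geometries from B3LYP-D3(BJ)/def2-SVP in the gas phase wherever nothing else is named, with each barrier counted from the separated molecules. The calculation returns a reaction energy in electronic energy between the separate, relaxed molecules of the two sides at ωB97X-D/def2-TZVP//B3LYP-D3(BJ)/def2-SVP in the gas phase that comes to -50.6 kcal/mol. The cost of reaching the saddle-point shapes is split unevenly, since the electronic distortion energy of partner A at B3LYP-D3(BJ)/def2-SVP in the gas phase, 1.9 kcal/mol, is smaller than that of partner B, 27.3 kcal/mol. Against this cost stands an electronic interaction energy of -17.3 kcal/mol between the two distorted partners at the transition state at B3LYP-D3(BJ)/def2-SVP in the gas phase. The climb itself comes out as a barrier of 23.5 kcal/mol in electronic energy above the separated molecules at ωB97X-D/def2-TZVP//B3LYP-D3(BJ)/def2-SVP in the gas phase. Concerning this height, the blind forecast of 18.0 kcal/mol for the barrier in electronic energy above the separated molecules at ωB97X-D/def2-TZVP//B3LYP-D3(BJ)/def2-SVP in the gas phase lies 5.5 kcal/mol under the calculated value.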